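Given the step `[H]/N=[N:5]\[C:1](O)(/C(N)=N\[H])[O:2][CH3:6]>>[H]/N=[N:5]/[CH3:6].[H]/N=C(/N)[C:1](O)=[O:2]`, how high is the barrier and what does the transition state look like?

The forecaster could see the structures, the bonds that change, the level, the medium and what was asked. It could see no number of the calculation, neither an energy nor a length.

The structures come first. C1 on the left carries four groups: a hydroxyl group, the methoxy oxygen O2, the diazenyl nitrogen N5 and the amidine carbon. On the right the methyl carbon C6 stands on N5 in a methyl diazene, and C1 is the carbon of a carboxylic acid that still bears the amidine group. The step splits one molecule into two. C6-N5 forms, C6-O2 breaks, N5-C1 breaks, and C1-O2 rises to a double bond. N5, C1, O2 and C6 are joined in a chain, so the new bond from C6 to N5 closes a ring of four atoms.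

From these structures the forecaster reasoned that the methyl group would have to walk from O2 to N5 and that N5 would leave C1. It argued that the lone pair of N5 could reach C6 only through that ring. The transfer would then have to be a front-side displacement and not a clean backside substitution. The forecaster judged such a transfer to be costly in itself. It reasoned that the methyl carbon could reach no proper trigonal bipyramidal geometry and that its two partial bonds would be forced to a small angle. Against this the forecaster argued that the loss of N5 from C1 would be strongly assisted. It expected the new carbonyl at C1 to gain conjugation with the oxygen lone pairs and the amidine. It thought that the departing nitrogen would be content to carry the methyl. From cost and assistance together the forecaster inferred a single value for the barrier. The forecaster pictured the methyl midway between its old oxygen and its new nitrogen. It expected C6-O2 and C6-N5 to stretch to similar lengths, with the forming C6-N5 slightly the longer. The forecaster concluded that bond making and bond breaking would stand about level and that the transition state would be central.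

Now to the calculation. The level is M06-2X/def2-TZVP//B3LYP-D3(BJ)/def2-SVP in the gas phase and the energies are given in electronic energy, unless something else is named; a barrier is counted from the minimum at the reactant end of the path. The saddle point on this path has a single imaginary frequency of 547i cm-1. For the step as a whole the calculation gives a -17.8 kcal/mol reaction energy in electronic energy between the minima at the two ends of the path at M06-2X/def2-TZVP//B3LYP-D3(BJ)/def2-SVP in the gas phase. The climb comes out as a barrier in electronic energy above the minimum at the reactant end of the path at M06-2X/def2-TZVP//B3LYP-D3(BJ)/def2-SVP in the gas phase that comes to 61.2 kcal/mol. The blind forecast of 40.0 kcal/mol for the barrier in electronic energy above the minimum at the reactant end of the path at M06-2X/def2-TZVP//B3LYP-D3(BJ)/def2-SVP in the gas phase lies 21.2 kcal/mol under the calculated value.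

Next comes the geometry. For the bond that forms, the optimised path has C6-N5 measuring 1.46 Å at the product end of the path and C6-N5 measuring 2.10 Å at the transition state. The forecast of 2.05 Å for C6-N5 is 0.05 Å shorter than the calculated value and counts as a hit. The bond that breaks at O2 has C6-O2 measuring 1.42 Å at the reactant end of the path and C6-O2 measuring 2.10 Å at the transition state. The forecast of 1.98 Å for C6-O2 is 0.12 Å shorter than the calculated value and counts as a hit. The carbon-nitrogen bond on C1 shows N5-C1 measuring 1.50 Å at the reactant end of the path and N5-C1 measuring 1.60 Å at the transition state.

By bond order is meant the Wiberg bond order in the IAO basis, by charge the IAO charge, at B3LYP-D3(BJ)/def2-SVP. The optimised structure carries C6-N5 with a bond order of 0.42 at the transition state, C6-O2 with a bond order of 0.40 and N5-C1 with a bond order of 0.73. The bond between the central carbon and the oxygen appears as C1-O2 with a bond order of 1.19. The bond order of N5-C1 at the transition state, 0.73, is larger than that of C6-O2, 0.40. On the oxygen the path has O2 with a charge of -0.38 e at the reactant end of the path and O2 with a charge of -0.54 e at the transition state. The nitrogen shows N5 with a charge of -0.13 e at the reactant end of the path and N5 with a charge of 0.00 e at the transition state. The methyl carbon shows C6 with a charge of -0.18 e at the reactant end of the path and C6 with a charge of -0.23 e at the transition state. The central carbon carries C1 with a charge of 0.42 e at the reactant end of the path and C1 with a charge of 0.42 e at the transition state.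

Turning to the motion across the saddle point, C6-O2 makes up 59% of the stretching of the three forming and breaking bonds in the imaginary mode, while C6-N5 makes up 33% of the stretching of the three forming and breaking bonds in the imaginary mode and N5-C1 makes up 8% of the stretching of the three forming and breaking bonds in the imaginary mode. As to the course of the step, along the path the bonds change in one stage, and along the path N5-C1 lags behind C6-O2. Along the path C6-N5 changes before N5-C1. The calculation assigns a synchronicity of 0.75 at the transition state.

There remains the question of how far each bond has come. C6-O2 stands at 58% of its change in bond order at the transition state, C6-N5 stands at 40% of its change in bond order, and N5-C1 stands at 20% of its change in bond order. On average the three forming and breaking bonds stand at 39% of their change in bond order. The blind forecast that the transition state would be central does not hold: the saddle point is early.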